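In `C[N+:7](C)([O-:6])[CH2:9]/[CH:2]=[CH:1]/c1ccc(Br)cc1>>C[N:7](C)[O:6][C@H:1](c1ccc(Br)cc1)[CH:2]=[CH2:9]` the job is to make C1-O6 and break C9-N7. As drawn, from left to right, this step is a [2,3]-Meisenheimer rearrangement of an allylic amine oxide. On the left stands one neutral molecule overall, with a formal plus charge on N7 and a formal minus charge on O6. N7 carries two methyl groups, O6 and the methylene carbon C9. C9 is joined to C2, and C2 is double-bonded to C1 in a trans alkene; C1 bears one hydrogen and a para-bromophenyl ring. On the right stands a neutral hydroxylamine derivative with no formal charges. The new C1-O6 bond puts O6 between N7 and C1. N7 now has two methyl groups and O6 as its three partners. C1 is now a saturated carbon with four different substituents, namely hydrogen, O6, the para-bromophenyl ring and C2, and the product is drawn as one enantiomer. C1-C2 drops to a single bond, and C2-C9 rises to a double bond. C9 ends up as a terminal methylene, joined only to C2 and its two hydrogens. By reaction energy is meant the difference between the reactant and the product, each at its lowest located minimum; the energies are electronic, in the gas phase; only the level of the energy changes: the geometries are those of B3LYP-D3(BJ)/def2-SVP. For this step the calculation gives a reaction energy of -11.4 kcal/mol at B3LYP-D3(BJ)/def2-SVP and of -6.9 kcal/mol at B3LYP-D3(BJ)/def2-TZVP: a shift of +4.5 kcal/mol. In this class, with 33 steps counted, the median shift is +3.7 kcal/mol and eight of ten fall between +2.6 kcal/mol and +4.3 kcal/mol; this step is among those counted and lies over that span. As to a further step of the class, add 3.7 kcal/mol to its reaction energy at B3LYP-D3(BJ)/def2-SVP to estimate the one at B3LYP-D3(BJ)/def2-TZVP, with a margin of 1.1 kcal/mol, as far as that span reaches from the median; what the margin covers is the shift's spread among the counted steps, not the error of either level. This step by the rule: -11.4 kcal/mol plus 3.7 kcal/mol comes to -7.7 kcal/mol, where B3LYP-D3(BJ)/def2-TZVP gives -6.9 kcal/mol, a gap of 0.8 kcal/mol, inside the margin; since the margin is the span's longer side, a step beyond the end nearer the median can still lie inside it.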